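I start with what is drawn. The reactant is `C=[C:9](/[N:4]=[NH+:2]\[C-:7](C)C)[CH3:3]`. C9 carries three things: a terminal methylene group by a double bond, the methyl carbon C3, and the nitrogen N4. N4 is double-bonded to N2. N2 bears a hydrogen and a formal positive charge. Next to it sits C7, with two methyl groups and a formal negative charge. The charges are on neighbouring atoms.

Now the product, `C=[C:9]=[N:4][NH:2][C:7](C)(C)[CH3:3]`. C7 has three methyl groups and N2 around it, a tert-butyl group on nitrogen. The charges are gone. N2 still has its hydrogen. C9 now has only two neighbours, the methylene carbon and N4, with a double bond to each.

I commit to the bookkeeping. The methyl carbon C3 leaves C9 and lands on C7. C3-C9 breaks. C7-C3 forms. That is one bond made and one bond lost as drawn. N4-C9, single in the reactant, rises to a double bond, and N4-N2 drops to a single bond. The methyl group travels along the chain C9, N4, N2, C7, from one end to the other.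

What does such a methyl migration cost? How high is the saddle point, and where does the product end of the path lie against the reactant end? And how does the answer depend on the level named beside it?

I need a convention before any energy. Here it is: barriers are counted from the minimum at the reactant end of the path; unless something else is named they are given in electronic energy, in the gas phase, at B3LYP-D3(BJ)/def2-SVP. The saddle point and both minima were optimised at that level, and every other level is a single point on those structures.

At the geometry's own level the methyl shift has a barrier of 50.0 kcal/mol in electronic energy above the minimum at the reactant end of the path at B3LYP-D3(BJ)/def2-SVP in the gas phase. For the two ends of the path I find a reaction energy in electronic energy between the minima at the two ends of the path at B3LYP-D3(BJ)/def2-SVP in the gas phase that comes to -8.1 kcal/mol.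

Next, the same functional and basis set with the dispersion term left out. The calculation gives a barrier of 51.8 kcal/mol in electronic energy above the minimum at the reactant end of the path at B3LYP/def2-SVP//B3LYP-D3(BJ)/def2-SVP in the gas phase. Against the starting level, going from B3LYP-D3(BJ)/def2-SVP to B3LYP/def2-SVP//B3LYP-D3(BJ)/def2-SVP, in electronic energy in the gas phase, raises the barrier, counted from the minimum at the reactant end of the path, by 1.8 kcal/mol. The two ends show a reaction energy in electronic energy between the minima at the two ends of the path at B3LYP/def2-SVP//B3LYP-D3(BJ)/def2-SVP in the gas phase that comes to -7.7 kcal/mol.

Then the next name in the row. The single points yield a barrier of 50.1 kcal/mol in electronic energy above the minimum at the reactant end of the path at M06-2X/def2-TZVP//B3LYP-D3(BJ)/def2-SVP in the gas phase. As for the shift, going from B3LYP-D3(BJ)/def2-SVP to M06-2X/def2-TZVP//B3LYP-D3(BJ)/def2-SVP, in electronic energy in the gas phase, moves the barrier, counted from the minimum at the reactant end of the path, by 0.1 kcal/mol, which counts as about the same. Alongside stands a reaction energy in electronic energy between the minima at the two ends of the path at M06-2X/def2-TZVP//B3LYP-D3(BJ)/def2-SVP in the gas phase that comes to -11.8 kcal/mol.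

One level is left. Its reaction energy comes as a reaction energy in electronic energy between the minima at the two ends of the path at ωB97M-V/def2-TZVP//B3LYP-D3(BJ)/def2-SVP in the gas phase that comes to -12.3 kcal/mol. For the methyl shift itself it has a barrier of 48.8 kcal/mol in electronic energy above the minimum at the reactant end of the path at ωB97M-V/def2-TZVP//B3LYP-D3(BJ)/def2-SVP in the gas phase. Set beside the geometry's own level, going from B3LYP-D3(BJ)/def2-SVP to ωB97M-V/def2-TZVP//B3LYP-D3(BJ)/def2-SVP, in electronic energy in the gas phase, lowers the barrier, counted from the minimum at the reactant end of the path, by 1.2 kcal/mol.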